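I start at the reactant end, with both molecules whole. The step as drawn is `C1CC[CH:8]=[N+:1]([O-:3])C1.FC(F)(F)[N:9]=[CH2:5]>>FC(F)(F)[N:9]1[O:3][N:1]2CCCC[C@H:8]2[CH2:5]1`. On the left stands the nitrone `[O-:3][N+:1]1=[CH:8]CCCC1`. Its ring has six atoms: N1 and five carbons. N1 carries O3 and bears a positive formal charge. O3 bears a negative formal charge. C8 is double-bonded to N1 and carries one hydrogen. The partner is the imine `[CH2:5]=[N:9]C(F)(F)F`. Its methylene end is C5, double-bonded to N9. N9 bears the trifluoromethyl group. The step drawn here, read from left to right, is a 1,3-dipolar cycloaddition of a nitrone to an imine. This way round is one of two ways in which these two partners could add; calculation alone does not settle which way such partners take in an experiment.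

Now I work out what has to change. C8, N1 and O3 form a chain of three atoms. C5 and N9 are a pair. Join the ends and a ring closes. C8 takes C5: C8-C5 forms. O3 takes N9: O3-N9 forms. Two bonds form. C8-N1 drops to a single bond. C5-N9 drops to a single bond. I check this against the product, `FC(F)(F)[N:9]1[CH2:5][C@@H:8]2CCCC[N:1]2[O:3]1`. N9 now holds O3, C5 and the trifluoromethyl group. C8 holds C5, N1, a ring carbon and its hydrogen. The formal charges on N1 and O3 are gone. The new ring has five atoms and shares an edge with the old six-membered ring.

Now I follow the path, and I fix the conventions once. Energies are given in electronic energy at B3LYP-D3(BJ)/def2-SVP in the gas phase and a barrier is counted from the complex of the two partners, unless something else is named. The path computed for this step runs through the endo saddle point. Charges are IAO charges and bond orders are Wiberg bond orders in the IAO basis. I look at C8 and C5, and at O3 and N9. Once 24% of the stretch of the path in which the bonds change lies behind, the electronic energy at B3LYP-D3(BJ)/def2-SVP in the gas phase has come to 6.9 kcal/mol above the complex of the two partners; C8-C5 measures 2.24 Å (bond order 0.22), O3-N9 measures 2.48 Å (0.11).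

Where on the path does the transition state lie? 46% of the stretch of the path in which the bonds change lies before the transition state. At the transition state the two forming bonds stand, on average, at 44% of their change in bond order; under 40% counts as early and over 60% as late, so it is central; the per cent of the stretch measures something else, the place on the way. In the calculation the climb to it comes out as a barrier of 12.0 kcal/mol above the complex of the two partners, in electronic energy at B3LYP-D3(BJ)/def2-SVP in the gas phase. Beside it I set a barrier of 16.5 kcal/mol above the complex of the two partners, in electronic energy at ωB97M-V/def2-TZVP//B3LYP-D3(BJ)/def2-SVP in the gas phase.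

Do C8-C5 and O3-N9 change together, or one after the other? Along the path O3-N9 lags behind C8-C5. I pin that down bond by bond. C8-C5 reaches half of its change at 41% of the stretch of the path in which the bonds change, and O3-N9 reaches half of its change at 71% of that stretch. The path runs in one stage.

I turn back to O3 and N9, with C8 and C5 beside them. Once 75% of the stretch of the path in which the bonds change lies behind, the electronic energy at B3LYP-D3(BJ)/def2-SVP in the gas phase has come to 10.3 kcal/mol above the complex of the two partners; C8-C5 measures 1.62 Å (bond order 0.86), O3-N9 measures 1.95 Å (0.49). From the point at 75% of that stretch the energy has 4.9 kcal/mol yet to fall to the minimum at the product end of the path. The step carries a reaction energy of 5.4 kcal/mol between the minima at the two ends of the path, in electronic energy at B3LYP-D3(BJ)/def2-SVP in the gas phase.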